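Four ring bonds have to change in `O=[C:3]1[CH:4]=[C:6](c2ccoc2)[C@@H:2]1F>>O=[C:3]=[CH:4]/[C:6](c1ccoc1)=[CH:2]\F`: C3-C2, C3-C4, C6-C2 and C4-C6. C3-C2 breaks. C3-C4 rises to a double bond, C6-C2 rises to a double bond, and C4-C6 drops to a single bond. The oxygen stays on C3, the fluorine on C2 and the furan ring on C6. The drawn reactant has a four-membered ring. The drawn product has an open chain, with the furan ring as its one remaining ring, and a ketene at one end of that chain. One molecule goes in and one molecule comes out.

The step drawn here, read from left to right, is an electrocyclic ring opening of a cyclobutenone to a vinylketene.

What remains open is the climb between these two structures. How high is the saddle point? From which minimum is that height counted? What becomes of the number when the same geometries are taken to other levels, and when a continuum surrounds the molecule? And where does the step end, above or below its start?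

Take the height. One convention has to be fixed for that: unless something else is named, an energy here is an electronic energy at ωB97M-V/def2-TZVP on geometries from B3LYP-D3(BJ)/def2-SVP in the gas phase, and a barrier is counted from the reactant at its lowest located minimum. For the passage from `O=C1C=C(c2ccoc2)[C@@H]1F` to `O=C=C/C(=C\F)c1ccoc1`, the calculation finds a barrier of 38.0 kcal/mol in electronic energy above the reactant at its lowest located minimum at ωB97M-V/def2-TZVP//B3LYP-D3(BJ)/def2-SVP in the gas phase.

From which minimum, though? The count just given starts from the reactant at its lowest located minimum. The path itself also begins in a minimum, the one at its reactant end, and that is a starting point of its own. The same saddle point then carries a barrier of 36.9 kcal/mol in electronic energy above the minimum at the reactant end of the path at ωB97M-V/def2-TZVP//B3LYP-D3(BJ)/def2-SVP in the gas phase.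

Next comes the level. The structures stay as they are, and only the energy evaluated on them changes. What does each level give? The barrier in electronic energy above the reactant at its lowest located minimum in the gas phase, always with the saddle point and the minima on both sides as optimised at B3LYP-D3(BJ)/def2-SVP, comes to 34.7 kcal/mol at B3LYP-D3(BJ)/def2-SVP, 38.1 kcal/mol at M06-2X/6-31G(d), 39.6 kcal/mol at ωB97X-D/def2-SVP, 38.7 kcal/mol at ωB97X-D/def2-TZVP and 38.0 kcal/mol at ωB97M-V/def2-TZVP.

How far does each of these stand from the level of the geometries themselves? Start with one case: in electronic energy in the gas phase, the change from B3LYP-D3(BJ)/def2-SVP to M06-2X/6-31G(d)//B3LYP-D3(BJ)/def2-SVP raises the barrier, counted from the reactant at its lowest located minimum, by 3.5 kcal/mol. In the second case, in electronic energy in the gas phase, the change from B3LYP-D3(BJ)/def2-SVP to ωB97X-D/def2-SVP//B3LYP-D3(BJ)/def2-SVP raises the barrier, counted from the reactant at its lowest located minimum, by 4.9 kcal/mol. In the third, in electronic energy in the gas phase, the change from B3LYP-D3(BJ)/def2-SVP to ωB97X-D/def2-TZVP//B3LYP-D3(BJ)/def2-SVP raises the barrier, counted from the reactant at its lowest located minimum, by 4.0 kcal/mol.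

The last question on the height concerns the surroundings. Four cases remain, and each is taken on its own. Going from the gas phase to a conductor-like polarizable continuum model of acetonitrile at B3LYP-D3(BJ)/def2-SVP, in electronic energy, raises the barrier, counted from the reactant at its lowest located minimum, by 1.5 kcal/mol. Going from the gas phase to the SMD (solvation model based on density) continuum model of acetonitrile at B3LYP-D3(BJ)/def2-SVP, in electronic energy, raises the barrier, counted from the reactant at its lowest located minimum, by 2.2 kcal/mol. Two cases are left. Going from the gas phase to a conductor-like polarizable continuum model of toluene at B3LYP-D3(BJ)/def2-SVP, in electronic energy, moves the barrier, counted from the reactant at its lowest located minimum, by 0.8 kcal/mol, which counts as about the same. Going from the gas phase to the SMD (solvation model based on density) continuum model of toluene at B3LYP-D3(BJ)/def2-SVP, in electronic energy, raises the barrier, counted from the reactant at its lowest located minimum, by 1.6 kcal/mol.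

Where does the step lead, once the ring is open and the ketene stands at the end of the chain? The path ends with a reaction energy of -2.0 kcal/mol in electronic energy between the minima at the two ends of the path at B3LYP-D3(BJ)/def2-SVP in the gas phase. The step closes with a reaction energy of 0.5 kcal/mol in electronic energy between the minima at the two ends of the path at ωB97M-V/def2-TZVP//B3LYP-D3(BJ)/def2-SVP in the gas phase.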